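Student: The same diene and the same anhydride can come together endo or exo; how high is each barrier, and what sets the two transition states apart?

Tutor: Begin with the drawn molecules. The diene is `C/[CH:7]=[CH:1]/[CH:6]=[CH2:2]`. Its four reacting carbons run C7, C1, C6, C2. C7 carries a methyl group, and C2 is a plain methylene end. The partner is `O=C1OC(=O)[CH:8]=[CH:4]1`, a ring of five atoms in which C4 and C8 share a double bond and each sits next to a carbonyl group; the two carbonyl groups are bridged by a ring oxygen.

Now the bonds. C2-C4 forms and C7-C8 forms. Within the diene, C2-C6 drops to a single bond and C1-C7 drops to a single bond, while C6-C1 rises to a double bond. In the anhydride, C4-C8 drops to a single bond. At the transition state the reacting atoms form a ring of six atoms. All of this is the same for both paths, so the fork lies in the name alone: the endo path gives `C[C@@H]1C=CC[C@@H]2C(=O)OC(=O)[C@H]12` and the exo path gives `C[C@H]1C=CC[C@@H]2C(=O)OC(=O)[C@@H]21`, two products that differ in the configuration drawn at the ring carbons.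

What would one say from the structures alone? The forecaster reasoned that the methyl group should push up the filled orbital of the diene, and that the two carbonyl groups should pull down the empty orbital of the anhydride. The forecaster argued that the endo arrangement would let the carbonyl carbons interact with the inner diene carbons C1 and C6, and that this extra overlap should help the endo approach. It thought that the methyl group on C7 would add only a small penalty to that arrangement. The forecaster expected that the endo path would have the lower barrier, with a gap that should stay small since the diene carries just one methyl group.

A word on the convention: unless something else is named, an energy here is an electronic energy at ωB97M-V/def2-TZVP on geometries from B3LYP-D3(BJ)/def2-SVP in the gas phase, and a barrier is counted from the separated molecules. On the question of which path, the blind forecast that the endo path would have the lower barrier holds: the barrier in electronic energy above the separated molecules at ωB97M-V/def2-TZVP//B3LYP-D3(BJ)/def2-SVP in the gas phase on the exo path, 13.1 kcal/mol, is higher than that on the endo path, 11.1 kcal/mol. The blind forecast of 1.5 kcal/mol for the gap by which the endo path would lie below the other, both barriers taken in electronic energy above the separated molecules at ωB97M-V/def2-TZVP//B3LYP-D3(BJ)/def2-SVP in the gas phase, came out 0.5 kcal/mol too small, which counts as a hit.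

Set side by side from the common zero, the barrier in electronic energy above the separated molecules at ωB97M-V/def2-TZVP//B3LYP-D3(BJ)/def2-SVP in the gas phase of the endo path lies 2.0 kcal/mol below that of the exo path. In the calculation, the endo path is favoured over the exo path, of the paths computed.

Next, the two saddle points themselves. For what follows, charges are IAO charges and bond orders are Wiberg bond orders in the IAO basis, at B3LYP-D3(BJ)/def2-SVP. On the position along the path, the transition state is early in both paths. Looking at the two forming bonds and the four atoms at their ends, the two paths are about the same in the share of its change in bond order that C2-C4 has made, the share of its change in bond order that C7-C8 has made, the charge on C2, the charge on C7, the charge on C4 and the charge on C8, all at the transition state.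

The products come next: the reaction energy in electronic energy between the separate, relaxed molecules of the two sides at ωB97M-V/def2-TZVP//B3LYP-D3(BJ)/def2-SVP in the gas phase on the exo path, -45.3 kcal/mol, and that on the endo path, -45.3 kcal/mol, are about the same.

You may also ask how the barriers look at the level of the geometries themselves. There, the barrier in electronic energy above the separated molecules at B3LYP-D3(BJ)/def2-SVP in the gas phase on the exo path, 5.8 kcal/mol, is higher than that on the endo path, 4.1 kcal/mol.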